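Start with what hangs on the atoms that will react. One partner, `CC[C:6]#[N+:7][CH2-:8]`, offers a chain of three reacting atoms: C6 carries an ethyl group, N7 sits in the middle, and C8 is a methylene end with only its two hydrogens. The other partner, `C[C:4](C)=[CH:2]C(=O)C(F)(F)F`, has its double bond between C4 and C2. C4 carries two methyl groups. C2 carries one hydrogen and the trifluoroacetyl group, a ketone with a trifluoromethyl group on the far side of its carbonyl.

To build a ring from these two, each end of the three-atom chain has to find one end of the double bond, and that can happen in two ways. On the unsubstituted-carbon path, in full the trifluoroacetyl-bearing carbon at unsubstituted carbon path, C6 bonds to C4 and C8 bonds to C2, as in `CC[C:6]#[N+:7][CH2-:8].C[C:4](C)=[CH:2]C(=O)C(F)(F)F>>CC[C:6]1=[N:7][CH2:8][C@H:2](C(=O)C(F)(F)F)[C:4]1(C)C`. There C2 lands on C8, the end with no substituent. On the substituted-carbon path, in full the trifluoroacetyl-bearing carbon at substituted carbon path, C6 bonds to C2 and C8 bonds to C4, as in `CC[C:6]#[N+:7][CH2-:8].C[C:4](C)=[CH:2]C(=O)C(F)(F)F>>CC[C:6]1=[N:7][CH2:8][C:4](C)(C)[C@@H:2]1C(=O)C(F)(F)F`. There C2 lands on C6, the end with the ethyl group. Each path forms two new bonds. The products, `CC[C:6]1=[N:7][CH2:8][C@H:2](C(=O)C(F)(F)F)[C:4]1(C)C` and `CC[C:6]1=[N:7][CH2:8][C:4](C)(C)[C@@H:2]1C(=O)C(F)(F)F`, each hold a five-membered ring with one carbon-nitrogen double bond. In the unsubstituted-carbon product the dimethyl carbon C4 sits beside C6, and in the substituted-carbon product it sits beside C8.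

From these drawings the forecaster reasoned that C6 would act as the stronger nucleophilic end of the three-atom chain. It reasoned that C8 would pair best with C2 because the acceptor group would pull the empty orbital density there, but that premise is mistaken: the acceptor makes the empty orbital larger on the far carbon, C4. The forecaster judged that the unsubstituted-carbon path would pair the two partners by their orbital polarity, and it thought that the substituted-carbon path would cross it. The forecaster expected that the unsubstituted-carbon path would have the lower barrier and that a gap of a definite size would separate the two.

Energies are given in electronic energy at ωB97M-V/def2-TZVP//B3LYP-D3(BJ)/def2-SVP in the gas phase, unless something else is named, and a barrier is counted from the separated molecules. The blind forecast that the trifluoroacetyl-bearing carbon at unsubstituted carbon path would have the lower barrier holds: the barrier in electronic energy above the separated molecules at ωB97M-V/def2-TZVP//B3LYP-D3(BJ)/def2-SVP in the gas phase on the trifluoroacetyl-bearing carbon at unsubstituted carbon path, -2.6 kcal/mol, is lower than that on the trifluoroacetyl-bearing carbon at substituted carbon path, -0.5 kcal/mol. Concerning the size of the gap, the blind forecast of 3.0 kcal/mol for the gap by which the trifluoroacetyl-bearing carbon at unsubstituted carbon path would lie below the other, both barriers taken in electronic energy above the separated molecules at ωB97M-V/def2-TZVP//B3LYP-D3(BJ)/def2-SVP in the gas phase, came out 0.9 kcal/mol too large, which counts as a hit.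

Now to the transition states, one path at a time. Bond orders are Wiberg bond orders in the IAO basis, at B3LYP-D3(BJ)/def2-SVP. On the unsubstituted-carbon path the optimised structure has lengths of 2.31 Å for C6-C4 and 2.87 Å for C8-C2 at the transition state of the trifluoroacetyl-bearing carbon at unsubstituted carbon path. C6-C4 has made 25% of its change in bond order, and C8-C2 has made 9% of its change in bond order. At the transition state of the trifluoroacetyl-bearing carbon at unsubstituted carbon path, C6-C4 is further along than C8-C2.

Turning to the substituted-carbon path, the calculation has lengths of 2.64 Å for C6-C2 and 2.32 Å for C8-C4 at the transition state of the trifluoroacetyl-bearing carbon at substituted carbon path. C6-C2 has made 12% of its change in bond order, and C8-C4 has made 30% of its change in bond order. C8-C4 is further along than C6-C2 at the transition state of the trifluoroacetyl-bearing carbon at substituted carbon path.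

With both paths side by side, the barrier in electronic energy above the separated molecules at ωB97M-V/def2-TZVP//B3LYP-D3(BJ)/def2-SVP in the gas phase of the trifluoroacetyl-bearing carbon at unsubstituted carbon path lies 2.1 kcal/mol below that of the trifluoroacetyl-bearing carbon at substituted carbon path. The trifluoroacetyl-bearing carbon at unsubstituted carbon path is favoured over the trifluoroacetyl-bearing carbon at substituted carbon path, of the paths computed.

Where along the reaction do the two transition states sit? The transition state is early in both paths. And the two products? The reaction energy in electronic energy between the separate, relaxed molecules of the two sides at ωB97M-V/def2-TZVP//B3LYP-D3(BJ)/def2-SVP in the gas phase on the trifluoroacetyl-bearing carbon at substituted carbon path, -72.8 kcal/mol, and that on the trifluoroacetyl-bearing carbon at unsubstituted carbon path, -73.2 kcal/mol, are about the same.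

One last comparison uses the energies from the geometry optimisation itself. The barrier in electronic energy above the separated molecules at B3LYP-D3(BJ)/def2-SVP in the gas phase on the trifluoroacetyl-bearing carbon at substituted carbon path, -5.2 kcal/mol, is higher than that on the trifluoroacetyl-bearing carbon at unsubstituted carbon path, -6.5 kcal/mol.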